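`n1(C)[c:4]([C@H:6]2[CH2:2][CH2:1][C@H:8]([CH2:3][CH2:7]2)[CH3:5])nnc1SCCCN1CCc2cc(ccc2CC1)-c1cc(C)on1`

A: An isoxazole carrying a methyl group is bonded directly to a benzene ring, and that benzene is fused to an azepane ring. The azepane nitrogen carries a propyl chain that ends at a sulfur on a triazole. The triazole bears a methyl group on nitrogen, and its C4 is bonded to C6 of a cyclohexane ring, whose C8 holds the methyl group C5.

B: Here is the drawing: `n1(C)[c:4]([C@H:6]2[CH2:2][CH2:1][C@H:8]([CH2:3][CH2:7]2)[CH3:5])nnc1SCCCN1CCc2cc(ccc2CC1)-c1cc(C)on1`. The moving part is the ring C6-C2-C1-C8-C3-C7. No bond forms or breaks: this is a cyclohexane ring moving out of its chair.

A: What produced these structures?

B: Both energies and geometries come from OrbMol v2, a neural network potential.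

A: The forecaster began from plain cyclohexane, where torsional strain at a half-chair-like transition state, with several ring bonds nearly eclipsed, sets the barrier and the twist-boat sits well above the chair. The forecaster set the long side chain aside as a spectator, allowing it only a little dispersion contact. The forecaster then judged that this start was not the best chair, since axial C4 suffered gauche contacts with C1, C3 and the axial hydrogens on those carbons. Turning the face of the triazole offered some relief, the forecaster reasoned, but the neighbouring methyl group on nitrogen limited it. Leaving the chair, the forecaster argued, would release part of this strain, as the twist-boat could splay C4 outward while C5 kept a mild outward position, and that pulled the end energy below the parent value. The transition state, the forecaster supposed, gained only part of that relief, with the ring partly flattened and C4 only partly moved out. The forecaster therefore committed to a barrier and an end state each somewhat under those of parent cyclohexane.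

B: The two minima are a chair and a twist-boat. In the chair, C4 on C6 is axial and C5 on C8 is equatorial. Whether this chair is the lower of the two was not computed.

A: Then the energies?

B: The zero is the starting form, in gas-phase electronic energy, where nothing else is named. The calculation finds an 11.2 kcal/mol barrier in electronic energy. The path was traced from one starting conformer.

A: And the forecast's barrier?

B: The guess for the barrier in electronic energy, 9.6 kcal/mol, came out 1.6 kcal/mol too low. The same saddle carries a barrier of 11.0 kcal/mol in free energy at 298 K, Grimme's treatment of low modes. The profile also holds 6.2 kcal/mol in electronic energy for the reverse step.

A: And the end of the step?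

B: The end lies 5.0 kcal/mol above the start in electronic energy. In free energy at 298 K, the end minus the start is 4.8 kcal/mol. The forecast of 4.4 kcal/mol for end minus start in electronic energy lay 0.6 kcal/mol too low. The other chair lies beyond this step and was not computed.

A: How does the ring look along the path?

B: The total pucker of the ring reads 0.58 Å at the saddle point, against 0.56 Å in the chair and 0.79 Å in the twist-boat.

A: What was that tool built to follow?

B: The potential was trained to match ωB97M-V in def2-TZVPD.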